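`CC[C:3]#[N+:6][N-:2]C.Fc1ccc([C:8]#[CH:5])cc1>>CC[c:3]1[n:6][n:2](C)[cH:5][c:8]1-c1ccc(F)cc1`

`CC[C:3]#[N+:6][N-:2]C.O=[N+]([O-])c1ccc([C:8]#[CH:5])cc1>>CC[c:3]1[n:6][n:2](C)[cH:5][c:8]1-c1ccc([N+](=O)[O-])cc1`

Taken from left to right as drawn, each of the two reactions is a 1,3-dipolar cycloaddition of a nitrile imine to an alkyne.

The 4-fluorophenyl member and the 4-nitrophenyl member share their nitrile imine on the left-hand side: an ethyl group on C3, a triple bond C3-N6, N6 bonded to N2, and a methyl group on N2, with a positive formal charge on N6 and a negative one on N2. The other molecule on that side, in each member, is a terminal alkyne with the triple bond C8-C5, a hydrogen on C5 and an aryl group on C8. The right-hand side of each member is one neutral molecule with a five-membered ring. Its ring atoms are C3, N6, N2, C5 and C8. Two bonds are new on that side, the same two in both members: C3-C8 and N2-C5. No bond is gone from between its two atoms. C3-N6 and C8-C5, triple on the left-hand side, each stand as a bond of the ring on the right-hand side. The one group that is changed is the aryl group on C8: 4-fluorophenyl in the 4-fluorophenyl member, 4-nitrophenyl in the 4-nitrophenyl member. On each side it sits on C8 itself, an atom whose bonds change. Within that aryl group, the fluorine atom or the nitro group stands at the para position, three bonds from the carbon attached to C8.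

Reaction energies are ranked with their signs, the more negative being the lower, and not ranked at 1.0 kcal/mol or less apart; only the level changes; the reaction energies stay electronic and in the gas phase; the structures of reactants and products were optimised once, at B3LYP-D3(BJ)/def2-SVP, and both levels use them; either member's reaction energy is a difference between the separate, relaxed molecules of the two sides: right-hand side less left-hand side.

At B3LYP/def2-SVP the 4-fluorophenyl member shows a reaction energy of -102.6 kcal/mol, the 4-nitrophenyl member one of -103.7 kcal/mol; the two differ by 1.1 kcal/mol, with the 4-nitrophenyl member the lower.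

The 4-fluorophenyl member's reaction energy at B3LYP-D3(BJ)/def2-SVP amounts to -110.4 kcal/mol, the 4-nitrophenyl member's to -112.2 kcal/mol, so that the 4-nitrophenyl member lies 1.8 kcal/mol lower.

On paper, the 4-nitrophenyl member's reaction forwards and the 4-fluorophenyl member's backwards add up to an exchange, whose energy is the 4-nitrophenyl member's reaction energy less the 4-fluorophenyl member's.

From B3LYP/def2-SVP to B3LYP-D3(BJ)/def2-SVP, -7.8 kcal/mol is the shift of the 4-fluorophenyl member's reaction energy and -8.5 kcal/mol that of the 4-nitrophenyl member's; the difference reads -1.1 kcal/mol at B3LYP/def2-SVP and -1.8 kcal/mol at B3LYP-D3(BJ)/def2-SVP and so changes by 0.7 kcal/mol.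

For 190 counted pairs from 199 reactions of the class, 0.5 kcal/mol is the median size of a difference's change, 7.4 kcal/mol that of a reaction energy's shift; in eight pairs out of ten the change is 1.1 kcal/mol or less; a lower member is named at B3LYP/def2-SVP in 147 pairs; at B3LYP-D3(BJ)/def2-SVP that member stays lower in 132, gives way in none, and the call is too close in 15; this pair is one of the pairs counted for the class.

If a pair is a new one of this class, the difference at B3LYP/def2-SVP is kept as the estimate at B3LYP-D3(BJ)/def2-SVP, with 1.1 kcal/mol either way covering eight cases out of ten; the lower member stays the lower in 132 of 147 pairs that can be ranked; one reaction energy alone shifts by 7.4 kcal/mol in the median, at least double the 0.5 kcal/mol of a difference; the counts compare one setting with the other and give no verdict on either level.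

Held against that rule, this pair's difference changes by 0.7 kcal/mol, within the rule's 1.1 kcal/mol; and the 4-nitrophenyl member keeps the lower reaction energy from B3LYP/def2-SVP to B3LYP-D3(BJ)/def2-SVP.

How often such an estimate holds was counted on some computed cases of the class; for further cases it may hold less often.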